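At the reactant end of the path stands `CC(C)C[C:5]1([Se@:4](C)=[O:9])CC[CH2:1]1`, a molecule built on a four-membered carbon ring. One ring atom, C5, carries two substituents: an isobutyl group and a selenium atom, Se4. Se4 holds a methyl group and is doubly bonded to the oxygen O9. C1 is a methylene carbon of the ring, a direct neighbour of C5, and H1 is one of its two hydrogens. The atoms O9, Se4, C5, C1 and H1 form a chain through the drawn bonds.

The step as drawn is `CC(C)C[C:5]1([Se@:4](C)=[O:9])CC[CH2:1]1>>CC(C)C[C:5]1=[CH:1]CC1.C[Se:4][OH:9]`.

As drawn, from left to right, this step is a selenoxide syn elimination.

Two molecules stand on the right. `CC(C)C[C:5]1=[CH:1]CC1` keeps the four-membered carbon ring and the isobutyl group, and `C[Se:4][OH:9]` holds the selenium with its methyl group, its oxygen and a hydrogen taken from the ring. Reading the two sides against each other, the bond H1-C1 breaks and the bond H1-O9 forms. The bond C5-Se4 breaks too, C1-C5 rises to a double bond, and Se4-O9 drops to a single bond.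

Now to the energies and bond orders along the path. Unless something else is named, an energy here is an electronic energy at B3LYP-D3(BJ)/def2-SVP in the gas phase and a barrier is counted from the minimum at the reactant end of the path. The charges are IAO charges and the bond orders are of Wiberg's kind, in the IAO basis. The path runs in one stage. The bonds to watch on the climb are H1-O9, H1-C1 and C5-Se4. In the calculation, once 24% of the stretch of the path in which the bonds change lies behind, the electronic energy at B3LYP-D3(BJ)/def2-SVP in the gas phase has come to 9.4 kcal/mol above the minimum at the reactant end of the path; H1-O9 measures 1.80 Å (bond order 0.09), H1-C1 measures 1.12 Å (0.85), C5-Se4 measures 2.40 Å (0.64).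

Where does the transition state lie? 56% of the stretch of the path in which the bonds change lies before the transition state.

How high does the path stand at that point? The computed climb comes out as a 17.4 kcal/mol barrier in electronic energy above the minimum at the reactant end of the path at B3LYP-D3(BJ)/def2-SVP in the gas phase. Next to it stands a 24.9 kcal/mol barrier in electronic energy above the minimum at the reactant end of the path at ωB97M-V/def2-TZVP//B3LYP-D3(BJ)/def2-SVP in the gas phase.

How far have the three forming and breaking bonds come at the transition state? Early or late is judged here by the bond orders: on average the three forming and breaking bonds have come 47% of their way at the transition state (early under 40%, late over 60%), which makes it central; the place on the way, in per cent of the stretch, is a second measure.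

Do H1-C1 and H1-O9 change together or one after the other? Along the path H1-C1 and H1-O9 change together.

At what point of the stretch does C5-Se4 reach half of its change? C5-Se4 reaches half of its change at 55% of the stretch of the path in which the bonds change.

Then the eye goes back to H1-O9 and C5-Se4. Once 74% of the stretch of the path in which the bonds change lies behind, the electronic energy at B3LYP-D3(BJ)/def2-SVP in the gas phase has come to 8.6 kcal/mol above the minimum at the reactant end of the path; H1-O9 measures 1.01 Å (bond order 0.73), H1-C1 measures 1.69 Å (0.14), C5-Se4 measures 2.68 Å (0.16).

The path goes on beyond the point at 74% of that stretch: the energy there is still 15.3 kcal/mol above the minimum at the product end of the path. For the step as drawn, the calculation gives a reaction energy that comes to -6.7 kcal/mol in electronic energy between the minima at the two ends of the path at B3LYP-D3(BJ)/def2-SVP in the gas phase.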